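In `C[C:7](C)=[N+:3]=[N-:5].C[C:9](C)=[CH2:8]>>C[C:7]1(C)[N:3]=[N:5][C:9](C)(C)[CH2:8]1`, which bonds change, and how high is the barrier of this step?

Two new bonds have to be made, C7-C8 and N5-C9. No bond has to be broken outright. C7-N3 drops to a single bond, and C8-C9 drops to a single bond.

Take the two molecules one at a time. In the diazo compound, C7 carries two methyl groups and a double bond to N3, and N3 carries a double bond to the terminal N5; as drawn, N3 bears the plus charge and N5 the minus charge. In the alkene, C9 carries two methyl groups and a double bond to C8, and C8 is a methylene end with two hydrogens.

Now trace the labels across. C7 is joined to the methylene end C8, and the terminal N5 is joined to C9, the carbon with the two methyl groups. So the two ends of the three-atom chain C7, N3, N5 each take one end of the alkene, and a ring closes. The product has a ring of five atoms: C7, N3, N5, C9 and C8, in that order. In the product, C7 and C9 each hold four single bonds: two to methyl groups, one to C8 and one to a ring nitrogen. C8 stands between them as the ring methylene. N3 and N5 keep a double bond between them as drawn, and neither bears a formal charge in the product. All four changes belong to the same step. That leaves one saddle point to ask about: how high is the barrier that leads to it?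

Each number in a solvent rests on single points at the gas-phase geometries, in electronic energy at B3LYP-D3(BJ)/def2-SVP, and is set against the gas phase; the barrier is counted from the complex of the two partners; up to 0.5 kcal/mol counts as about the same.

The calculation finds a barrier of 16.7 kcal/mol in the gas phase for this step.

In the conductor-like model acetonitrile raises the barrier by 0.2 kcal/mol and toluene raises it by 0.1 kcal/mol: both count as about the same as in the gas phase.

In SMD acetonitrile lowers the barrier by 0.1 kcal/mol and toluene lowers it by 0.2 kcal/mol: both count as about the same as in the gas phase.

The conductor-like model and SMD lie within 0.5 kcal/mol of each other in the barrier, for each solvent.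

The charges are IAO charges.

The labelled atoms are C7, N3 and N5 of the diazo compound and C8 and C9 of the alkene; at them C7-C8 forms, N5-C9 forms, C7-N3 drops to a single bond and C8-C9 drops to a single bond.

Signs aside, the labelled atoms bear 0.19 e less charge at the transition state than at the reactant end of the path.

Take 100 steps computed alike whose labelled atoms bear over 0.10 e less charge, signs aside, at the transition state: acetonitrile in the conductor-like model lowers the barrier in 31 of them, leaves it about the same in 36 and raises it in 33; this step is among the 36 with about the same barrier; in SMD acetonitrile leaves this step's barrier about the same.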